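Notes to self on this ring closure. Start from the drawing of the open chain, `[H]/[N:2]=[C:3](N)\[C:9](N)=[N:1]\O`. C3 and C9 are joined to each other, and each carries an amino group. C3 is double-bonded to N2, which bears only a hydrogen. C9 is double-bonded to N1, which bears a hydroxyl group. So the reacting atoms make a chain of four, N2, C3, C9, N1, with a nitrogen at either end. The product is `N[c:9]1[n:1](O)[nH:2][c:3]1N`, a ring of four atoms. As for the list of changes, N1-N2 forms. The two amino groups, the hydroxyl group and the hydrogen on N2 stay where they are drawn.

What would one expect from the structures alone? The forecaster reasoned that this is a four-electron ring closure in which no proton moves, so that the path should run as a single event through one transition state. The forecaster argued that a small ring would be costly to build, and that two nitrogens each keeping a lone pair would repel one another as they bond. It reasoned that the chain would have to twist and would give up its conjugation on the way. The forecaster thought the amino groups and the hydroxyl group could help somewhat, but that neither would make the closure easy. The forecaster concluded that the product should lie above the reactant and that the barrier should be high. It reasoned that the transition state would therefore look like the ring, with the two nitrogens already close.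

Two conventions before walking the path. On energies: unless something else is named, an energy here is an electronic energy at B3LYP-D3(BJ)/def2-SVP in the gas phase, and a barrier is counted from the minimum at the reactant end of the path. On bonding: by bond order is meant the Wiberg bond order in the IAO basis.

Now along the path, keeping an eye on the gap between the two nitrogens. In the calculation, 24% into the stretch of the path in which the bonds change, the electronic energy at B3LYP-D3(BJ)/def2-SVP in the gas phase stands at 52.1 kcal/mol above the minimum at the reactant end of the path; N1-N2 is 2.27 Å long (bond order 0.17).

Next question: where does the top of the climb lie? The calculation gives a barrier of 73.4 kcal/mol in electronic energy above the minimum at the reactant end of the path at B3LYP-D3(BJ)/def2-SVP in the gas phase. Single points on the same geometries give a barrier of 74.4 kcal/mol in electronic energy above the minimum at the reactant end of the path at ωB97M-V/def2-TZVP//B3LYP-D3(BJ)/def2-SVP in the gas phase. On the height: the blind forecast of 44.0 kcal/mol for the barrier in electronic energy above the minimum at the reactant end of the path at B3LYP-D3(BJ)/def2-SVP in the gas phase came out 29.4 kcal/mol too low.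

And the place of the top on the path? According to the calculation, the transition state comes at 68% of the stretch of the path in which the bonds change. On its position: the blind forecast that the transition state would be late holds: judged by how far the bond changes have come, the transition state is late.

Beyond the top, look at the nitrogen-nitrogen contact once more, close to the product end. In the calculation, 96% into the stretch of the path in which the bonds change, the electronic energy at B3LYP-D3(BJ)/def2-SVP in the gas phase stands at 68.1 kcal/mol above the minimum at the reactant end of the path; N1-N2 is 1.60 Å long (bond order 0.89).

How many stages does the whole walk have? On that: the blind forecast that the path would run in one stage holds: the path has a single stage.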